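A: In `C[N:7](N)[CH2:8][N:4](N)[CH2:1]N>>N[N:4]=[CH2:8].C[N:7](N)[CH2:1]N`, how high is the barrier, and how much does that number differ from one level of theory to another?

B: Begin with the bonds. C1-N7 forms and C1-N4 breaks, so C1 passes from N4 to N7. C8-N7 breaks as well, and C8-N4 rises to a double bond. C1 carries its amino group with it, N4 keeps its own amino group, and N7 keeps its methyl and amino groups. One molecule therefore becomes two: `[CH2:8]=[N:4]N`, which holds N4 and C8, and `C[N:7](N)[CH2:1]N`, which holds N7 and C1. At the saddle point the reacting atoms C1, N4, C8 and N7 form a ring of four atoms.

That saddle point and the minima on both sides were optimised at B3LYP-D3(BJ)/def2-SVP in the gas phase. Every other level here is a single-point energy on those structures. Two questions are open. What barrier does each level give for this saddle point? And how far apart do those numbers lie?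

Unless something else is named, an energy here is an electronic energy at B3LYP-D3(BJ)/def2-SVP in the gas phase, and a barrier is counted from the minimum at the reactant end of the path. Let us take the shifts from the geometry's own level, and leave the barriers themselves for afterwards. Begin with the level that shares its basis set with the geometry's level. In electronic energy in the gas phase, the change from B3LYP-D3(BJ)/def2-SVP to B3LYP/def2-SVP//B3LYP-D3(BJ)/def2-SVP moves the barrier, counted from the minimum at the reactant end of the path, by 0.8 kcal/mol, which counts as about the same. Next comes a level that differs from the geometry's level in both functional and basis set. In electronic energy in the gas phase, the change from B3LYP-D3(BJ)/def2-SVP to M06-2X/def2-TZVP//B3LYP-D3(BJ)/def2-SVP raises the barrier, counted from the minimum at the reactant end of the path, by 8.2 kcal/mol. The last level has another functional again, on the basis set of the one before it. In electronic energy in the gas phase, the change from B3LYP-D3(BJ)/def2-SVP to ωB97M-V/def2-TZVP//B3LYP-D3(BJ)/def2-SVP raises the barrier, counted from the minimum at the reactant end of the path, by 7.7 kcal/mol.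

Now the barriers themselves, in that order of levels. With the saddle point and the minima on both sides kept as optimised at B3LYP-D3(BJ)/def2-SVP, the barrier in electronic energy above the minimum at the reactant end of the path in the gas phase comes to 60.7 kcal/mol at B3LYP-D3(BJ)/def2-SVP, 61.5 kcal/mol at B3LYP/def2-SVP, 68.9 kcal/mol at M06-2X/def2-TZVP and 68.4 kcal/mol at ωB97M-V/def2-TZVP.

The two ends of the path also differ in energy, and each level has its own value for that difference. For the step as a whole, the calculation gives a 6.8 kcal/mol reaction energy in electronic energy between the minima at the two ends of the path at B3LYP-D3(BJ)/def2-SVP in the gas phase and a 4.9 kcal/mol reaction energy in electronic energy between the minima at the two ends of the path at B3LYP/def2-SVP//B3LYP-D3(BJ)/def2-SVP in the gas phase. The two remaining levels give a 10.0 kcal/mol reaction energy in electronic energy between the minima at the two ends of the path at M06-2X/def2-TZVP//B3LYP-D3(BJ)/def2-SVP in the gas phase and an 8.9 kcal/mol reaction energy in electronic energy between the minima at the two ends of the path at ωB97M-V/def2-TZVP//B3LYP-D3(BJ)/def2-SVP in the gas phase.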